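Let us put both partners on the board and read what sits where. The first is `C[C:5](C)=[N+:9]=[N-:2]`: C5 carries two methyl groups and is joined to N9, which bears the formal positive charge, and N9 is joined to the terminal N2, which bears the formal negative charge. The second is `CO[C:7](C)=[CH2:6]`: C7 carries a methoxy group and a methyl group, while C6 is a plain methylene end. The product is `CO[C@:7]1(C)[C:5](C)(C)[N:9]=[N:2][CH2:6]1`, a ring of five atoms as drawn, in which the carbon with the two methyl groups stands directly next to the carbon with the methoxy and methyl groups.

Now the bonds. C5-C7 forms, and N2-C6 forms. C5-N9 drops to a single bond, and C7-C6 drops to a single bond. The five reacting atoms C5, N9, N2, C6 and C7 make up the ring at the transition state.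

That leaves us with questions we can write beside the drawing. Where on the path does the transition state lie? How long are the two new bonds there, and how high does the energy stand? Do the two new bonds change one after the other, or side by side?

We need two conventions on the board to go on. For the energies, barriers are counted from the complex of the two partners; unless something else is named they are given in electronic energy, in the gas phase, at B3LYP-D3(BJ)/def2-SVP. For the rest, charges are IAO charges and bond orders are Wiberg bond orders in the IAO basis.

We walk from the reactant end and stop at the top of the profile, where the thing to look at is the pair of gaps between C5 and C7 and between N2 and C6. In the calculation, 41% into the stretch of the path in which the bonds change, the electronic energy at B3LYP-D3(BJ)/def2-SVP in the gas phase stands at 23.0 kcal/mol above the complex of the two partners; C5-C7 is 2.28 Å long (bond order 0.34), N2-C6 is 2.18 Å long (0.36). For the climb of this path we write down a barrier in electronic energy above the complex of the two partners at B3LYP-D3(BJ)/def2-SVP in the gas phase that comes to 23.0 kcal/mol. On the same geometries, the second method yields a barrier in electronic energy above the complex of the two partners at ωB97M-V/def2-TZVP//B3LYP-D3(BJ)/def2-SVP in the gas phase that comes to 24.9 kcal/mol.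

What do we look at next? We keep our eyes on the same two contacts and move on to the product side of the top, asking what lengths and bond orders they show there and where the energy stands. Computed for that place, 73% into the stretch of the path in which the bonds change, the electronic energy at B3LYP-D3(BJ)/def2-SVP in the gas phase stands at 10.2 kcal/mol above the complex of the two partners; C5-C7 is 1.95 Å long (bond order 0.71), N2-C6 is 1.86 Å long (0.75).

One question is still open on the board, the one on the sequence of the two ring-closing bonds. On that, along the path C5-C7 and N2-C6 change together.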